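`C1C[N+:6]([O-:9])=[CH:5]C1.CCOC[C:2]#[CH:1]`

The bonds of this step change within a ring of five atoms: C5, N6 and O9 of one partner, C1 and C2 of the other. The reaction as drawn is `C1C[N+:6]([O-:9])=[CH:5]C1.CCOC[C:2]#[CH:1]>>CCOC[C:2]1=[CH:1][O:9][N:6]2CCC[C@H:5]21`. The step drawn here, read from left to right, is a 1,3-dipolar cycloaddition of a nitrone to an alkyne.

In `[O-:9][N+:6]1=[CH:5]CCC1`, a ring of five atoms holds N6, which has a formal positive charge and carries O9, with its formal negative charge. C5 is the ring carbon doubly bonded to N6, and it bears one hydrogen. In `[CH:1]#[C:2]COCC`, C1 is the terminal carbon of the triple bond, with its hydrogen, and C2 carries the ethoxymethyl group. The drawing of `CCOC[C:2]1=[CH:1][O:9][N:6]2CCC[C@@H:5]12` fixes the connections. C5-C2 forms and O9-C1 forms, C5-N6 drops to a single bond, and C2-C1, triple in the alkyne, is drawn double in the new ring. The drawing also settles the orientation of the partners: C2, with the ethoxymethyl group, ends up bound to C5, while C1, with its hydrogen, ends up bound to O9. The product carries a new ring of five atoms, fused to the original ring along the bond between N6 and C5, and it has no formal charges. The ethoxymethyl group and the three methylene carbons stay outside all of these drawn changes.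

Two conventions apply from here on. For the energies, unless something else is named, barriers are counted from the complex of the two partners and given in electronic energy, in the gas phase, at B3LYP-D3(BJ)/def2-SVP. For the bonds, the bond orders are of Wiberg's kind, in the IAO basis.

The atoms to watch along the path are C5 with C2 and O9 with C1. The point at 4% of the stretch of the path in which the bonds change has an electronic energy at B3LYP-D3(BJ)/def2-SVP in the gas phase of 7.6 kcal/mol above the complex of the two partners, with 2.67 Å for C5-C2 (bond order 0.06), 2.45 Å for O9-C1 (0.08). The path has a single stage.

Where does the transition state lie? The transition state comes at 42% of the stretch of the path in which the bonds change. How high does it stand? The calculation gives a 16.6 kcal/mol barrier at B3LYP-D3(BJ)/def2-SVP in the gas phase, in electronic energy, above the complex of the two partners, set beside a 19.5 kcal/mol barrier at ωB97M-V/def2-TZVP//B3LYP-D3(BJ)/def2-SVP in the gas phase, in electronic energy, above the complex of the two partners. How far have the two forming bonds come at this saddle point? At the transition state the two forming bonds stand, on average, at 32% of their change in bond order; under 40% counts as early and over 60% as late, so it is early; the per cent of the stretch measures something else, the place on the way.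

Beyond the saddle point, C5-C2 and O9-C1 are again the bonds to read. The point at 99% of the stretch of the path in which the bonds change has an electronic energy at B3LYP-D3(BJ)/def2-SVP in the gas phase of 32.0 kcal/mol below the complex of the two partners, with 1.58 Å for C5-C2 (bond order 0.95), 1.41 Å for O9-C1 (1.02). The point at 99% of that stretch is not the path's end: its energy stands 9.0 kcal/mol above the minimum at the product end of the path. The step has a -41.0 kcal/mol reaction energy at B3LYP-D3(BJ)/def2-SVP in the gas phase, in electronic energy, between the minima at the two ends of the path.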